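`Br/[CH:2]=[CH:3]/[CH2:5][O:4][CH:7]=[CH2:9]`

Notes to self on the bromo allyl vinyl ether rearrangement. The ring in which everything happens runs C2, C3, C5, O4, C7, C9: at the saddle point the reacting atoms form a ring of six atoms, in a chair shape. The open-chain reactant `Br/[CH:2]=[CH:3]/[CH2:5][O:4][CH:7]=[CH2:9]` turns into `Br[C@H:2]([CH2:9][CH:7]=[O:4])[CH:3]=[CH2:5]`.

Reading the bonds off the drawn structures: C9-C2 forms, and O4-C5 breaks. C7-O4 rises to a double bond, which gives the aldehyde. C5-C3 rises to a double bond, the new terminal vinyl group. C9-C7 drops to a single bond, and C3-C2 drops to a single bond. Bromine stays on C2 throughout, and C2 ends up as a stereocentre carrying the new carbon-carbon bond.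

The saddle point and the minima on both sides were optimised at B3LYP-D3(BJ)/def2-SVP; each further level is a single point on those structures. Convention for the energies: what follows is electronic energy at B3LYP-D3(BJ)/def2-SVP in the gas phase wherever nothing else is named, with each barrier counted from the reactant at its lowest located minimum.

How high is the barrier at the geometry's own level, and where does the product lie? For the climb the calculation gives a barrier of 29.7 kcal/mol in electronic energy above the reactant at its lowest located minimum at B3LYP-D3(BJ)/def2-SVP in the gas phase. The aldehyde side comes with a reaction energy of -17.7 kcal/mol in electronic energy between the separate, relaxed molecules of the two sides at B3LYP-D3(BJ)/def2-SVP in the gas phase.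

What does the number look like with the D3 term left off? Here in electronic energy in the gas phase, the change from B3LYP-D3(BJ)/def2-SVP to B3LYP/def2-SVP//B3LYP-D3(BJ)/def2-SVP raises the barrier, counted from the reactant at its lowest located minimum, by 3.6 kcal/mol. The reaction energy for that level is a reaction energy of -15.8 kcal/mol in electronic energy between the separate, relaxed molecules of the two sides at B3LYP/def2-SVP//B3LYP-D3(BJ)/def2-SVP in the gas phase.

Next question: what happens on swapping the basis set with the D3 term kept? For the Pople-type basis, in electronic energy in the gas phase, the change from B3LYP-D3(BJ)/def2-SVP to B3LYP-D3(BJ)/6-31G(d)//B3LYP-D3(BJ)/def2-SVP lowers the barrier, counted from the reactant at its lowest located minimum, by 2.2 kcal/mol. For the triple-zeta basis, in electronic energy in the gas phase, the change from B3LYP-D3(BJ)/def2-SVP to B3LYP-D3(BJ)/def2-TZVP//B3LYP-D3(BJ)/def2-SVP lowers the barrier, counted from the reactant at its lowest located minimum, by 1.8 kcal/mol.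

Then the two range-separated levels, both in the triple-zeta basis. For the one, in electronic energy in the gas phase, the change from B3LYP-D3(BJ)/def2-SVP to ωB97M-V/def2-TZVP//B3LYP-D3(BJ)/def2-SVP raises the barrier, counted from the reactant at its lowest located minimum, by 5.1 kcal/mol. For the other, in electronic energy in the gas phase, the change from B3LYP-D3(BJ)/def2-SVP to ωB97X-D/def2-TZVP//B3LYP-D3(BJ)/def2-SVP raises the barrier, counted from the reactant at its lowest located minimum, by 5.7 kcal/mol. Their reaction energies: I get a reaction energy of -18.2 kcal/mol in electronic energy between the separate, relaxed molecules of the two sides at ωB97M-V/def2-TZVP//B3LYP-D3(BJ)/def2-SVP in the gas phase and a reaction energy of -18.0 kcal/mol in electronic energy between the separate, relaxed molecules of the two sides at ωB97X-D/def2-TZVP//B3LYP-D3(BJ)/def2-SVP in the gas phase.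

For quick lookup, all six side by side: the barrier in electronic energy above the reactant at its lowest located minimum in the gas phase, always with the saddle point and the minima on both sides as optimised at B3LYP-D3(BJ)/def2-SVP, comes to 29.7 kcal/mol at B3LYP-D3(BJ)/def2-SVP, 33.3 kcal/mol at B3LYP/def2-SVP, 27.5 kcal/mol at B3LYP-D3(BJ)/6-31G(d), 27.9 kcal/mol at B3LYP-D3(BJ)/def2-TZVP, 34.9 kcal/mol at ωB97M-V/def2-TZVP and 35.5 kcal/mol at ωB97X-D/def2-TZVP.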